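Exam question: for the addition of an organic azide to an isothiocyanate, name the bonds that change, place the transition state on the path, and give the barrier.

Answer: the azide `C[N:7]=[N+:5]=[N-:6]` carries a methyl group on N7; N5, next to it, holds the formal positive charge, and the terminal N6 holds the formal negative charge. The isothiocyanate `CC(=O)[N:1]=[C:4]=[S:8]` has an acetyl group on N1; N1 is doubly bonded to C4, and C4 is doubly bonded to S8, the sulfur at the end of the chain. The carbonyl group of the acetyl substituent is drawn alike on both sides. The product is `CC(=O)/[N:1]=[c:4]1/[n:7](C)[n:5][n:6][s:8]1`. It contains a five-membered ring of one carbon, one sulfur and three nitrogens. The methyl group stays on N7 and the acetyl group stays on N1, which lies outside that ring. The azide brings N7 and N6 to the new bonds, and the isothiocyanate brings C4 and S8. Two bonds form: N7-C4 and N6-S8. C4-S8 and N7-N5 each drop to a single bond. N5 stays between N7 and N6 and takes no new partner.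

As drawn, from left to right, this step is a 1,3-dipolar cycloaddition of an organic azide to an isothiocyanate. This way round at the carbon-sulfur double bond is one of several ways in which these two partners could add: at either double bond of the isothiocyanate group, and either way round at each; calculation alone does not settle which way such partners take in an experiment.

For the energies, unless something else is named, barriers are counted from the complex of the two partners and given in electronic energy, in the gas phase, at B3LYP-D3(BJ)/def2-SVP. For the bonds, the bond orders are of Wiberg's kind, in the IAO basis. The path runs in one stage.

The atoms to watch are N7 and C4, and N6 and S8. 3% of the way along the stretch of the path in which the bonds change, the electronic energy at B3LYP-D3(BJ)/def2-SVP in the gas phase lies 13.6 kcal/mol above the complex of the two partners; N7-C4 measures 2.36 Å (bond order 0.10), N6-S8 measures 3.10 Å (0.03).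

Where does the transition state lie? The transition state comes at 42% of the stretch of the path in which the bonds change. How far have the bond changes come there? Judged by how far the bond changes have come at the transition state, 30% on average (under 40% early, over 60% late), the transition state is early; the per cent of the stretch says where it lies on the way, which is another measure. How high is the barrier? The step has a barrier of 21.7 kcal/mol above the complex of the two partners, in electronic energy at B3LYP-D3(BJ)/def2-SVP in the gas phase. Beside it stands a barrier of 24.1 kcal/mol above the complex of the two partners, in electronic energy at ωB97M-V/def2-TZVP//B3LYP-D3(BJ)/def2-SVP in the gas phase.

The pairs to read again are N7 and C4, and N6 and S8. 49% of the way along the stretch of the path in which the bonds change, the electronic energy at B3LYP-D3(BJ)/def2-SVP in the gas phase lies 20.8 kcal/mol above the complex of the two partners; N7-C4 measures 1.75 Å (bond order 0.59), N6-S8 measures 2.66 Å (0.30). For what remains, the path goes on beyond the point at 49% of that stretch: the energy there is still 29.7 kcal/mol above the minimum at the product end of the path. The calculation gives a reaction energy that comes to -8.9 kcal/mol between the minima at the two ends of the path, in electronic energy at B3LYP-D3(BJ)/def2-SVP in the gas phase. With the geometries unchanged, a better level, ωB97M-V/def2-TZVP, gives this step a reaction energy of -16.4 kcal/mol.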